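`CC(=O)OC[C:9](=[O:6])[CH:2]=[C:1]=[O:7].[CH:10]#[CH:5]>>CC(=O)OC[c:9]1[o:6][cH:10][cH:5][c:1](=[O:7])[cH:2]1`

`c1cncc([C:9]([CH:2]=[C:1]=[O:7])=[O:6])c1.[CH:10]#[CH:5]>>c1cncc(-[c:9]2[cH:2][c:1](=[O:7])[cH:5][cH:10][o:6]2)c1`

Read from left to right, both reactions drawn here are of one class: each is a [4+2] cycloaddition of an alpha-oxoketene with an alkyne to a 4H-pyran-4-one.

The single change is the group on C9. In the acetoxymethyl member it is an acetoxymethyl group: a methylene on C9 that carries the oxygen of an acetate ester. In the 3-pyridyl member it is a pyridine ring, joined to C9 through the ring carbon with one carbon between it and the ring nitrogen. All else in the drawings is common to both. Each left-hand molecule has a ketone, C9 double-bonded to O6, and C9 is joined to C2, the end of the ketene chain C2, C1, O7. The partner in both is acetylene, with C10 and C5 as its two carbons. Two bonds form: O6-C10 and C1-C5. No bond is lost outright. C9-C2 rises to a double bond, O6-C9 and C2-C1 each drop to a single bond, and C10-C5 ends as a double bond. The group sits on neither end of a new bond: C9 is directly bonded to O6, an end of O6-C10. Each product has a six-membered ring with one ring oxygen and a ring ketone. Its atoms run O6, C10, C5, C1, C2, C9, with O7 on C1 and the varied group on C9.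

Electronic energy and the level B3LYP-D3(BJ)/def2-SVP hold for every barrier here; which barrier is the lower is said only for gaps over 1.0 kcal/mol; the geometries come from the gas phase for both media; a barrier means, for both members, the height above the separated molecules. In the gas phase the barrier is 15.9 kcal/mol for the acetoxymethyl member and 14.7 kcal/mol for the 3-pyridyl member; the gap is 1.2 kcal/mol, and the lower barrier is the 3-pyridyl member's. The barriers in a conductor-like polarizable continuum model of acetonitrile are 18.4 kcal/mol for the acetoxymethyl member and 17.7 kcal/mol for the 3-pyridyl member; at 0.7 kcal/mol apart the two are too close to call. With the change of medium the acetoxymethyl member's barrier moves by +2.5 kcal/mol and the 3-pyridyl member's by +3.0 kcal/mol; with its sign, as the 3-pyridyl member's barrier less the acetoxymethyl member's, the gap reads -1.2 kcal/mol and then -0.7 kcal/mol: a move of 0.5 kcal/mol. Taking the counted pairs of the class together, 299 pairs of 216 reactions, a single barrier moves by a median of 2.6 kcal/mol, the gap of a pair by a median of 0.4 kcal/mol, signs left aside; eight of ten gaps keep within 0.7 kcal/mol; of the 196 pairs whose gap is called in the gas phase, the order is kept in the conductor-like model of acetonitrile by 170, turned round by 2 and too close to call for 24; this pair is one of those counted. As for a further pair of this class, the estimate of the gap in the conductor-like model of acetonitrile is the gap in the gas phase, to within 0.7 kcal/mol in eight cases of ten; the barriers themselves move at least twice as far: 2.6 kcal/mol in the median against 0.4 kcal/mol; how true the continuum model is lies outside these numbers. This pair's own move of the gap, 0.5 kcal/mol, lies within the 0.7 kcal/mol of eight in ten; the pair's order, called in the gas phase, comes too close to call in the conductor-like model of acetonitrile.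

How often such an estimate holds was counted on some computed cases of the class; for further cases it may hold less often.

B3LYP-D3(BJ)/def2-SVP puts the gas-phase barriers too low: on the same geometries ωB97M-V/def2-TZVP gives 22.5 kcal/mol for the acetoxymethyl member and 22.7 kcal/mol for the 3-pyridyl member. By those values the two barriers are too close to rank.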